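Start with the two partners as drawn. One is the imine `C[N:9]=[CH2:3]`, with a double bond between C3 and N9; C3 is a methylene end and N9 bears a carbon substituent. The other is the amide `N[CH:6]=[O:7]`, where C6 is double-bonded to O7 and holds an amino group as well. The product is `C[N:9]1[C@@H:6](N)[O:7][CH2:3]1`, a ring of four atoms in which N9, C6, O7 and C3 follow one another round the ring.

Reading the two sides against one another tells what has to happen. N9-C6 forms. C3-O7 forms. C6-O7 drops to a single bond, and C3-N9 drops to a single bond too. Nothing is broken outright and nothing leaves, so the two double bonds lie side by side and trade their second bonds for two new single ones. At the transition state the reacting atoms form a ring of four atoms.

How high is the climb for such a closure, and what can be said about it before this case is treated on its own? A set of related reactions gives a starting point.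

The class is defined by the bonds that form and change their bond order (N9-C6 and C3-O7 form, and C6-O7 and C3-N9 change their bond order), by two reactant molecules and by the RGD1 data set, computed anew at B3LYP-D3(BJ)/def2-SVP; nothing else is shared by rule. The numbers of the class are counted over the 34 reactions of this class from the RGD1 data set that we have computed anew, each with a path of our own that joins its two ends.

For the energies that come now, barriers are counted from the complex of the two partners; unless something else is named they are given in electronic energy, in the gas phase, at ωB97M-V/def2-TZVP//B3LYP-D3(BJ)/def2-SVP.

How closely does such a card hit its own members? The test gives a mean absolute error of 10.0 kcal/mol for the card's own estimate of the barrier in electronic energy (the median of the other members), each member left out in turn. Counted another way, for 18% of the members the left-out estimate lies within two kcal/mol of the calculated barrier.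

With that in mind, where does the anchor lie? The card has a median barrier of the class of 41.6 kcal/mol in electronic energy above the complex of the two partners. That number is a median; it is not this reaction's barrier.

What does the card say for imine plus amide? Here the class card's estimate of 41.2 kcal/mol for the barrier in electronic energy above the complex of the two partners at ωB97M-V/def2-TZVP//B3LYP-D3(BJ)/def2-SVP in the gas phase, made without this reaction, came out 16.1 kcal/mol too low.

For this reaction itself the path from complex to saddle point comes out with a barrier of 57.3 kcal/mol in electronic energy above the complex of the two partners at ωB97M-V/def2-TZVP//B3LYP-D3(BJ)/def2-SVP in the gas phase. What lies at the far end of the path? The four-membered product arrives with a reaction energy of 16.4 kcal/mol in electronic energy between the minima at the two ends of the path at ωB97M-V/def2-TZVP//B3LYP-D3(BJ)/def2-SVP in the gas phase. As for the place of the top along the path, the saddle point is central.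

The lengths remain. How long are the two new bonds when the top is reached? For the carbon-oxygen contact the card has a 10th-percentile C3-O7 length of 1.61 Å at the transition states of the class, a median C3-O7 length of 1.83 Å and a 90th-percentile C3-O7 length of 2.16 Å. For the nitrogen-carbon contact the card offers a 10th-percentile N9-C6 length of 1.54 Å. Turned toward this reaction, the class card's estimate of 1.94 Å for N9-C6 at the transition state, made without this reaction, came out 0.17 Å too short. Likewise, the class card's estimate of 1.84 Å for C3-O7 at the transition state, made without this reaction, came out 0.16 Å too long. The optimised saddle point of this reaction has lengths of 2.11 Å for N9-C6 and 1.68 Å for C3-O7 at the transition state.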